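What sits on the reacting atoms? In `[H]/[N:2]=[CH:8]\O.C/[CH:6]=[CH:5]\N>>C[CH:6]1[NH:2][CH:8](O)[CH:5]1N`, C8 carries a hydroxyl group and one hydrogen, N2 carries one hydrogen, C6 carries a methyl group and one hydrogen, and C5 carries an amino group and one hydrogen. In this step, as in every member of its class, a carbon-carbon bond forms, a carbon-nitrogen bond forms, a carbon-carbon double bond becomes a single bond and a carbon-nitrogen double bond becomes a single bond; the members are steps that start from two molecules, all from a public data set and recomputed here. In the steps of one class the same bonds change and the same ones share an atom; the members have at most 10 non-hydrogen atoms.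

What are the two molecules? One holds a single carbon, C8, joined by a double bond to N2 and by a single bond to the hydroxyl oxygen. The other is a chain of three carbons with the amino nitrogen at one end: C5 and C6 share a double bond, and C6 links on to the methyl carbon.

Which atoms meet? The amino carbon C5 meets the hydroxyl carbon C8, and a new bond C5-C8 forms. The methyl-bearing carbon C6 meets the nitrogen N2, and a new bond C6-N2 forms. C5-C6 drops to a single bond, and C8-N2 drops to a single bond. At the saddle point the reacting atoms form a ring of four atoms.

What is new in the product? `C[CH:6]1[NH:2][CH:8](O)[CH:5]1N` holds a ring of four atoms, three carbons and one nitrogen, in which C8 with its hydroxyl group and C5 with its amino group are neighbours, and N2 with its hydrogen lies between C8 and the methyl-bearing C6.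

Counted from the separated molecules: electronic energies, gas phase, geometries from B3LYP-D3(BJ)/def2-SVP throughout. This step's barrier reads 64.4 kcal/mol at B3LYP-D3(BJ)/def2-SVP and 66.5 kcal/mol at ωB97M-V/def2-TZVP, a move by +2.1 kcal/mol. For that change the class's median is +2.7 kcal/mol over 85 steps computed alike; eight of ten lie between +1.2 kcal/mol and +4.6 kcal/mol; this step lies inside that span. To estimate the barrier at ωB97M-V/def2-TZVP of a next step computed alike, take its barrier at B3LYP-D3(BJ)/def2-SVP, add the median of the class and keep 1.9 kcal/mol as allowance; eight of ten or more of the counted steps lay inside. If nothing is added, this step's barrier at B3LYP-D3(BJ)/def2-SVP is 2.1 kcal/mol off the one at ωB97M-V/def2-TZVP; once the median is added the distance is 0.6 kcal/mol (the sum: 67.1 kcal/mol): within the allowance. This step is one of the 85 steps counted.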